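Let us begin with what the forecaster could see: the two structures, the bonds that change and the question of the barrier. It could see no number of the calculation. We write the step on the board: `CC(C)(C)[C:9]#[CH:2].C[BH:7]C>>CC(C)(C)/[CH:9]=[CH:2]/[B:7](C)C`. As drawn, from left to right, this step is a hydroboration of an alkyne by a free monomeric borane, boron and hydrogen adding to one side over four centres. Partner A is `[CH:2]#[C:9]C(C)(C)C`, which bears C2 and C9, and partner B is `C[BH:7]C`, which bears H7 and B7.

Let us read the drawing slowly. C2 is the end carbon of the triple bond and carries its own hydrogen, and C9 carries the tert-butyl group. B7 carries two methyl groups and H7. On the product side C2-B7 and C9-H7 are new bonds, B7-H7 is lost, and C2-C9 is drawn as a double bond.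

We take the forecast now, with the calculation still covered. The forecaster pictured boron with its empty orbital drawing on the pi bond. The forecaster reasoned that the path would begin with a complex of the two partners. It reasoned that the transition state would keep much reactant character. The forecaster expected B7-H7 to be only slightly stretched at that point. The forecaster expected C2-B7 to be already fairly short. The forecaster argued that the two methyl groups would make boron less electrophilic than in the parent borane. It reasoned that they would also bring contact with the tert-butyl group. The barrier from the separated molecules should then be positive. The forecaster concluded that partial bond changes and a strongly exothermic step would place the transition state early.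

Now we uncover the calculation, beginning with the geometry of the saddle point. The new bond at boron ends with C2-B7 at 1.56 Å at the product end of the path, and the optimised saddle point has C2-B7 at 1.78 Å at the transition state. The forecast of 1.68 Å for C2-B7 was 0.10 Å too short, which counts as a hit. Next we turn to the bond that breaks, which starts with B7-H7 at 1.21 Å at the reactant end of the path and reaches B7-H7 at 1.24 Å at the transition state. The forecast of 1.32 Å for B7-H7 was 0.08 Å too long, which counts as a hit. The remaining bond, the new one to hydrogen, ends with C9-H7 at 1.10 Å at the product end of the path, and the saddle point has C9-H7 at 1.90 Å at the transition state.

How far has each bond come? We fix our measure on the board: by bond order is meant the Wiberg bond order in the IAO basis, by charge the IAO charge. The saddle point has C2-B7 with a bond order of 0.54 at the transition state, C9-H7 with a bond order of 0.10 and B7-H7 with a bond order of 0.79. The carbon-carbon bond stands as C2-C9 with a bond order of 2.31. C2-B7 stands at 48% of its change in bond order, and C9-H7 stands at 11% of its change in bond order. B7-H7 stands at 18% of its change in bond order. C2-B7 is further along than C9-H7 at the transition state, and at the transition state, C2-B7 is further along than B7-H7. On average the three forming and breaking bonds stand at 26% of their change in bond order at the transition state. The blind forecast that the transition state would be early holds: this is an early transition state. Along the path the bonds change in one stage.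

What about the electrons at that point? Partner A has given up 0.27 e of charge at the transition state, and partner B has taken up 0.27 e of charge at the transition state. Boron goes from 0.21 e on B7 at the reactant end of the path to 0.03 e on B7 at the transition state. Over on the other side, C9 goes from 0.00 e on C9 at the reactant end of the path to 0.12 e on C9 at the transition state. Which pair of orbitals lies closer? We note the HOMO of partner A at -7.3 eV at B3LYP-D3(BJ)/def2-SVP and the LUMO of partner B at -0.7 eV at B3LYP-D3(BJ)/def2-SVP. The gap from the HOMO of partner B to the LUMO of partner A at B3LYP-D3(BJ)/def2-SVP, 9.7 eV, is larger than the gap from the HOMO of partner A to the LUMO of partner B at B3LYP-D3(BJ)/def2-SVP, 6.6 eV.

It is time to talk about energy, and we begin with the convention: barriers are counted from the separated molecules; unless something else is named they are given in electronic energy, in the gas phase, at B3LYP-D3(BJ)/def2-SVP. Let us ask what it costs to bend each partner into its saddle-point shape: the electronic distortion energy of partner A at B3LYP-D3(BJ)/def2-SVP in the gas phase, 6.6 kcal/mol, is smaller than that of partner B, 19.6 kcal/mol. That same geometry carries an electronic interaction energy of -27.5 kcal/mol between the two distorted partners at the transition state at B3LYP-D3(BJ)/def2-SVP in the gas phase. For the whole step, from one side of the arrow to the other, we write down a reaction energy of -54.0 kcal/mol in electronic energy between the separate, relaxed molecules of the two sides at B3LYP-D3(BJ)/def2-SVP in the gas phase.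

Two barriers go on the board now. The first of them is a 3.7 kcal/mol barrier in electronic energy above the complex of the two partners at B3LYP-D3(BJ)/def2-SVP in the gas phase. Counted from the complex of the two partners the barrier in electronic energy at B3LYP-D3(BJ)/def2-SVP in the gas phase is 5.1 kcal/mol higher than counted from the separated molecules. The depth of the complex is no sharp number here: in a double-zeta basis close partners borrow each other's basis functions, and that lowers both the complex and the transition state by a few kcal/mol against the separated molecules. The second is a -1.4 kcal/mol barrier in electronic energy above the separated molecules at B3LYP-D3(BJ)/def2-SVP in the gas phase. The blind forecast of 9.0 kcal/mol for the barrier in electronic energy above the separated molecules at B3LYP-D3(BJ)/def2-SVP in the gas phase was 10.4 kcal/mol too high. Counted from the separated molecules this barrier is negative: the two first bind to the complex, and the saddle point still lies below where they started.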